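Note to self on this single step: `C[C@H]1C[N:2](CCC[CH2:3][Br:8])[C@]2(C1)[C@@H]1C[C@H]3C[C@@H](C1)C[C@@H]2C3>>C[C@H]1C[N@+:2]2(CCC[CH2:3]2)[C@]2(C1)[C@@H]1C[C@H]3C[C@@H](C1)C[C@@H]2C3.[Br-:8]`.

The forecaster thought that N2 would attack C3 of its own bromobutyl arm and expel bromide. The step is a displacement of bromide by an amine of the same chain, which closes a ring. In the reactant N2 carries three carbon substituents, and a chain of four carbons links it to Br8, with C3 as the chain carbon bonded to Br8. N2-C3 forms and C3-Br8 breaks. The product side shows a new five-membered ring, a positive charge on nitrogen and a bromide anion.

Now the barrier question. The forecaster reasoned that two neutral centres would become separated charges in the gas phase, with nothing around to stabilise them. A trialkyl amine should be a good nucleophile, and the large alkyl framework should polarise well and help carry the charge. The forecaster argued that closing a five-membered ring should cost only a few frozen chain rotors. The forecaster judged that quaternising a nitrogen beside a fully substituted carbon would be a penalty, and that the short tether would bend the approach away from linear. The forecaster concluded that these effects would net out to one barrier figure.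

Then the geometry. The forecaster reasoned that the C3-Br8 bond would have to stretch considerably in the gas phase for the ion pair to develop. The forecaster expected the forming N2-C3 bond to be fairly short at the saddle point, and it reasoned that the ring constraint would keep that bond from getting any shorter.

Now the calculation. Structures and energies rest on a neural network potential named OrbMol v2. Counting starts at the minimum on the reactant side, with gas-phase free energy (low modes treated after Grimme, 1 atm and 298 K).

For the height of the step, the calculation finds a barrier that comes to 31.0 kcal/mol. The blind guess of 26.0 kcal/mol for the barrier turned out 5.0 kcal/mol too low. Next comes a 9.3 kcal/mol reaction energy from one end of the path to the other, with the products still together as an ion pair. A single initial conformer underlies the barrier.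

On to the bond that breaks. The optimised reactant has a C3-Br8 distance of 1.95 Å at the start of the path, and the saddle point has C3-Br8 of length 2.49 Å in the transition structure. The forecast of 2.60 Å for C3-Br8 lay 0.11 Å too long. GFN2-xTB gave the Wiberg bond orders. The same bond carries a bond order of 0.55 for C3-Br8 at the saddle.

Last, the bond that forms. The saddle point shows a bond order of 0.34 for N2-C3. The product has N2-C3 of length 1.51 Å in the path's last minimum, and the saddle point has an N2-C3 length of 2.02 Å in the transition state. The guess of 2.05 Å for N2-C3 proved 0.03 Å too long. The potential approximates ωB97M-V with def2-TZVPD. The uphill reaction energy belongs to the gas phase. A polar solvent stabilises the ammonium and bromide ions, and there such a ring closure runs downhill.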